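`[H]/N=[CH:5]\[NH:6][C:4](C=C)=[CH2:7]`

Notes to self. C7-C5 has to form and C5-N6 has to break, and the step as drawn is `[H]/N=[CH:5]\[NH:6][C:4](C=C)=[CH2:7]>>[H]/N=[CH:5]\[CH2:7]/[C:4](C=C)=[N:6]\[H]`. The steps of its class are taken from two public data sets and computed anew: those in which the same pattern of bonds between the same elements forms, breaks and changes in order.

Start with the reactant, `[H]/N=[CH:5]\[NH:6][C:4](=[CH2:7])C=C`. It is an open chain with no ring anywhere. Reading from the left, there is an unlabelled nitrogen that carries one hydrogen and is double-bonded to C5. C5 carries one hydrogen of its own, and its third neighbour is N6, through a single bond. C5 is the carbon of an imine unit on N6. N6 has one hydrogen, with C5 on one side and C4 on the other. C4 belongs to a diene: it has a double bond to C7, a single bond to N6 and a vinyl group as its third substituent. C7 is a methylene end with two hydrogens and nothing else on it. N6 therefore sits on an inner carbon of the diene skeleton, and C7 at its terminus.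

C5 trades N6 for C7 as its neighbour. C7-C5 forms, C5-N6 breaks, C4-N6 rises to a double bond and C7-C4 drops to a single bond. The reacting atoms are C4, C5, N6 and C7. At the saddle point they form a ring of four atoms.

The product, `[H]/N=[CH:5]\[CH2:7]/[C:4](C=C)=[N:6]\[H]`, is an open chain as well. New in it are the carbon-carbon link from C5 to C7, which leaves C7 a methylene between C5 and C4, and an imine at C4, with N6 bearing its hydrogen. C5 keeps its hydrogen and its imine nitrogen, and C4 keeps the vinyl group.

Geometries from B3LYP-D3(BJ)/def2-SVP; on them electronic energies in the gas phase, barriers from the minimum at the reactant end of the path. Between M06-2X/def2-TZVP and ωB97M-V/def2-TZVP this step's barrier moves by -0.1 kcal/mol: from 85.5 kcal/mol to 85.4 kcal/mol. The class's own record, 196 steps computed alike: a median move of -1.6 kcal/mol, eight of ten from -2.2 kcal/mol to 0.0 kcal/mol: this step lies inside that span. Add the class's median to a barrier at M06-2X/def2-TZVP: in eight of ten or more of these steps the sum lay within 1.6 kcal/mol of the barrier at ωB97M-V/def2-TZVP; on a next step of the class allow for as much. For this step the sum is 83.9 kcal/mol and the barrier at ωB97M-V/def2-TZVP 85.4 kcal/mol: 1.5 kcal/mol apart, within the allowance; with nothing added the two barriers lie 0.1 kcal/mol apart; this step is itself among the 196 steps counted.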